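`C/[C:4](CC#N)=[S+:3]\[O-:5].COC(=O)[CH:8]=[CH2:9]`

Two new bonds have to be made, C4-C9 and O5-C8, in the reaction `C/[C:4](CC#N)=[S+:3]\[O-:5].COC(=O)[CH:8]=[CH2:9]>>COC(=O)[C@H:8]1[O:5][S:3][C@:4](C)(CC#N)[CH2:9]1`. Nothing has to be broken outright. Of the bonds already drawn, C4-S3 drops to a single bond and C9-C8 drops to a single bond, while S3-O5 is drawn as a single bond on both sides. As drawn, from left to right, this step is a 1,3-dipolar cycloaddition of a sulfine (a thiocarbonyl oxide) to an alkene.

Now the atoms. In the first partner, C4 carries a methyl group and a cyanomethyl group and is double-bonded to S3. S3 bears the positive formal charge, and O5, attached to S3, bears the negative one. In the second partner, C8 carries the methyl ester group and C9 is a methylene end. The product as drawn holds a ring of five atoms. Walking round it from C4, one meets C9, C8, O5 and S3, and then C4 again. The new ring takes C4, S3 and O5 from the first partner and C8 and C9 from the second. C4 keeps its methyl and cyanomethyl groups, and C8 keeps its ester group. The cyano group and the ester group are drawn the same on both sides of the arrow.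

Two conventions are needed from here on. What follows is electronic energy at B3LYP-D3(BJ)/def2-SVP in the gas phase wherever nothing else is named, with each barrier counted from the complex of the two partners. Likewise, the charges are IAO charges and the bond orders are of Wiberg's kind, in the IAO basis.

Along the path, the pairs of atoms to look at are C4 with C9 and O5 with C8. At 3% of the stretch of the path in which the bonds change the electronic energy at B3LYP-D3(BJ)/def2-SVP in the gas phase is 11.4 kcal/mol above the complex of the two partners, with C4-C9 at 2.67 Å (bond order 0.06), O5-C8 at 2.64 Å (0.05).

Where does the transition state lie on this path? The transition state lies at 45% of the stretch of the path in which the bonds change, and judged by how far the bond changes have come, the transition state is early. There the reacting atoms form a ring of five atoms, in an exo shape, with the ester carbonyl group s-cis to the reacting C8-C9 double bond.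

How high is the climb to that point? The calculation gives a 20.9 kcal/mol barrier in electronic energy above the complex of the two partners at B3LYP-D3(BJ)/def2-SVP in the gas phase. Beside it stands a 28.6 kcal/mol barrier in electronic energy above the complex of the two partners at ωB97M-V/def2-TZVP//B3LYP-D3(BJ)/def2-SVP in the gas phase.

Do the bonds change in one stage or in several? Along the path the bonds change in one stage.

At what point of the stretch is each of the two new bonds half changed? C4-C9 is half changed at 49% of the stretch of the path in which the bonds change, and O5-C8 is half changed at 61% of that stretch.

The bonds to look at next are again C4-C9 and O5-C8. At 76% of the stretch of the path in which the bonds change the electronic energy at B3LYP-D3(BJ)/def2-SVP in the gas phase is 5.8 kcal/mol above the complex of the two partners, with C4-C9 at 1.75 Å (bond order 0.86), O5-C8 at 1.94 Å (0.65). The point at 76% of that stretch is not the path's end: its energy stands 31.5 kcal/mol above the minimum at the product end of the path. The calculation gives a -25.7 kcal/mol reaction energy in electronic energy between the minima at the two ends of the path at B3LYP-D3(BJ)/def2-SVP in the gas phase. Oxidised sulfur needs a larger basis than def2-SVP. This step's reaction energy is better taken from ωB97M-V/def2-TZVP, which on the same geometries gives -22.8 kcal/mol.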